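The trifluoromethoxy member is drawn as `CC[N:1]=[N+:7]=[N-:5].FC(F)(F)OC[C:6]#[CH:4]>>CC[n:1]1[n:7][n:5][c:6](COC(F)(F)F)[cH:4]1`, and the oxazol-2-yl member as `CC[N:1]=[N+:7]=[N-:5].c1coc(C[C:6]#[CH:4])n1>>CC[n:1]1[n:7][n:5][c:6](Cc2ncco2)[cH:4]1`.

One class holds both reactions shown: taken from left to right as drawn, either one is a 1,3-dipolar cycloaddition of an azide to an alkyne.

One group is the single change between the two structures: a trifluoromethoxy group in the trifluoromethoxy member, an oxazol-2-yl group in the oxazol-2-yl member. The left-hand side of each reaction has two molecules: an azide, with the nitrogen chain N1, N7, N5 and an ethyl group on N1, and a terminal alkyne with the triple bond C4-C6. The right-hand side has one molecule, a triazole. In both members it has two new bonds, N1-C4 and N5-C6, which close a ring of five atoms: N1, N7, N5, C6, C4. No pair of atoms bonded on the left-hand side comes apart. The triple bond C4-C6 is gone, and the azide's drawn double bonds N1-N7 and N7-N5 are gone too; all three atom pairs stand as ring bonds on the right-hand side. The formal charges on N7 and N5 are also gone. The changed group is on none of these atoms, nor next to one. On each side it stands on a methylene carbon bonded to C6, with that carbon between the group and C6. The trifluoromethoxy group is attached to the methylene carbon through its oxygen, the oxazol-2-yl group through the ring carbon between its oxygen and nitrogen.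

Lower means further towards the negative; at 1.0 kcal/mol or less apart, two reaction energies are too close to call; the reaction energies compared are electronic ones, from the single level B3LYP-D3(BJ)/def2-SVP; structures are not part of the comparison: reactants and products are the gas-phase ones in both media; both reaction energies are defined alike: the difference between the separate, relaxed molecules of the two sides, with the left-hand side subtracted. In the gas phase the trifluoromethoxy member shows a reaction energy of -78.8 kcal/mol, the oxazol-2-yl member one of -78.5 kcal/mol: a difference of 0.3 kcal/mol, too close to call. In a conductor-like polarizable continuum model of acetonitrile the reaction energy of the trifluoromethoxy member is -79.8 kcal/mol and that of the oxazol-2-yl member -78.5 kcal/mol; the trifluoromethoxy member's reaction energy is the lower of the two, by 1.3 kcal/mol. Subtracting the trifluoromethoxy member's reaction energy from the oxazol-2-yl member's gives the energy of a formal exchange: the oxazol-2-yl member's reaction forwards, the trifluoromethoxy member's backwards. Putting the conductor-like model of acetonitrile in place of the gas phase shifts the trifluoromethoxy member's reaction energy by -1.0 kcal/mol and the oxazol-2-yl member's by 0.0 kcal/mol: the difference goes from +0.3 kcal/mol to +1.3 kcal/mol, a change of 1.0 kcal/mol. In this class, where 420 pairs of 327 reactions are counted, the median sizes are 1.2 kcal/mol for the shift of a reaction energy and 0.4 kcal/mol for the change of a difference; in eight pairs out of ten the change stays at 1.0 kcal/mol or less; 264 pairs can be ranked in the gas phase, and in the conductor-like model of acetonitrile the ranking is unchanged in 215, reversed in 1 and lost, as too close, in 48; this pair was itself counted. On a further pair from this class, the difference in the conductor-like model of acetonitrile can be put equal to the one in the gas phase, a rule that is off by 1.0 kcal/mol or less eight times out of ten; the ranking is kept in 215 of 264 ranked pairs; one reaction energy alone shifts by 1.2 kcal/mol in the median, at least double the 0.4 kcal/mol of a difference; the counts compare one setting with the other and give no verdict on the continuum model. In this pair the difference changes by 1.0 kcal/mol, within the rule's 1.0 kcal/mol; no ranking can be given in the gas phase; in the conductor-like model of acetonitrile the trifluoromethoxy member is the lower.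

How often such an estimate holds was counted on some computed cases of the class; for further cases it may hold less often.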